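Let me read the structures before I touch an energy. The ring partner is `Cl[C:2]1=[CH:4]C[CH:6]=[CH:7]1`, a five-membered carbocycle with two double bonds and one methylene carbon. Chlorine sits on C2. C4 and C6 each flank that methylene carbon. C7 lies between C2 and C6. The other partner is `NC(=O)[CH:5]=[CH2:9]`. Its primary amide group hangs on C5, and C9 is the bare methylene end.

Now the bonds. C4-C9 forms. C6-C5 forms. C4-C2 drops to a single bond, C7-C6 drops to a single bond, and C9-C5 drops to a single bond. C2-C7 rises to a double bond. The reacting atoms make a ring of six at the transition state, endo, with the amide partner s-cis. The product is `NC(=O)[C@H]1C[C@@H]2C[C@H]1C=C2Cl`, a bicycle that keeps chlorine on the remaining double bond.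

What would one expect from the drawings alone? The forecaster reasoned that the amide group lowers the empty orbital of the alkene partner. It reasoned that the chlorine should neither speed nor slow the addition much. The forecaster thought that the ring already locks its two double bonds in the reactive shape, so that no conformational price would be due. The barrier should therefore lie somewhat below that of a plain ethylene partner. For the reaction energy, the forecaster argued that two pi bonds would become two sigma bonds, and it thought that the bicyclic skeleton would give back part of the gain.

I need a convention now: what follows is electronic energy at ωB97M-V/def2-TZVP on geometries from B3LYP-D3(BJ)/def2-SVP in the gas phase wherever nothing else is named, with each barrier counted from the separated molecules. In the calculation the saddle point has a barrier in electronic energy above the separated molecules at ωB97M-V/def2-TZVP//B3LYP-D3(BJ)/def2-SVP in the gas phase that comes to 12.8 kcal/mol. On that climb, the blind forecast of 14.0 kcal/mol for the barrier in electronic energy above the separated molecules at ωB97M-V/def2-TZVP//B3LYP-D3(BJ)/def2-SVP in the gas phase was 1.2 kcal/mol too high, which counts as a hit. Across the whole step I find a -30.8 kcal/mol reaction energy in electronic energy between the separate, relaxed molecules of the two sides at ωB97M-V/def2-TZVP//B3LYP-D3(BJ)/def2-SVP in the gas phase. The blind forecast of -36.0 kcal/mol for the reaction energy in electronic energy between the separate, relaxed molecules of the two sides at ωB97M-V/def2-TZVP//B3LYP-D3(BJ)/def2-SVP in the gas phase was 5.2 kcal/mol too low.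

I commit to that number and change the kind of energy, one at a time. Zero-point energy comes in: going from electronic energy to electronic energy with zero-point energy at B3LYP-D3(BJ)/def2-SVP in the gas phase raises the barrier, counted from the separated molecules, by 2.1 kcal/mol. Next, enthalpy. The enthalpy of activation is the enthalpy of the transition state minus that of the starting point, thermal energy and the pressure-volume term included. Here I get a barrier in enthalpy above the separated molecules at ωB97M-V/def2-TZVP//B3LYP-D3(BJ)/def2-SVP in the gas phase that comes to 14.0 kcal/mol. Then free energy, where the same saddle point shows a barrier in free energy (harmonic, 1 atm) above the separated molecules at ωB97M-V/def2-TZVP//B3LYP-D3(BJ)/def2-SVP in the gas phase that comes to 28.2 kcal/mol. I treat the low modes differently and obtain a barrier in free energy (low modes after Grimme, 1 atm) above the separated molecules at ωB97M-V/def2-TZVP//B3LYP-D3(BJ)/def2-SVP in the gas phase that comes to 28.6 kcal/mol. I move the standard state and arrive at a barrier in free energy (low modes after Grimme, 1 M) above the separated molecules at ωB97M-V/def2-TZVP//B3LYP-D3(BJ)/def2-SVP in the gas phase that comes to 26.7 kcal/mol.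

From where do I count? The two partners can also meet in a complex, and from there the computed result is a barrier in electronic energy above the complex of the two partners at ωB97M-V/def2-TZVP//B3LYP-D3(BJ)/def2-SVP in the gas phase that comes to 16.8 kcal/mol. With free energy from that same zero, the step has a barrier in free energy (low modes after Grimme, 1 atm) above the complex of the two partners at ωB97M-V/def2-TZVP//B3LYP-D3(BJ)/def2-SVP in the gas phase that comes to 19.9 kcal/mol.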